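In `COC(=O)[C:3]1=[C:2](C2CCC2)[CH2:1][C:9](=O)[O:8][CH2:6]1>>COC(=O)[C:3]([C:2](C1CCC1)=[CH2:1])=[CH2:6].O=[C:9]=[O:8]`, two bonds have to break, C1-C9 and C6-O8, and four others change their order between atoms that stay joined. As drawn, from left to right, this step is a retro-hetero-Diels-Alder loss of carbon dioxide from a 3,6-dihydro-2-pyranone to a diene. The reactant is a ring of six atoms, five carbons and one oxygen. Going round it from the ring oxygen, O8 is bonded to the carbonyl carbon C9, C9 to the methylene carbon C1, C1 to C2, C2 to C3 by the one carbon-carbon double bond of the ring, C3 to the methylene carbon C6, and C6 back to O8. C9 bears the carbonyl oxygen outside the ring, and C9 and O8 are the two ring atoms of the lactone group. C2 bears a cyclobutyl group, a four-membered carbon ring that stands outside the reacting atoms and is the same on both sides of the arrow. C3 bears a methyl ester group, joined through its carbonyl carbon, and this group too is unchanged. C1 and C6 carry two hydrogens each and no other substituent. Each of these two methylene carbons stands next to one alkene carbon and holds one of the two bonds that must break. C1-C9 joins two ring carbons, and C6-O8 joins a ring carbon to the ring oxygen. C9, O8 and the carbonyl oxygen leave as carbon dioxide, `O=[C:9]=[O:8]`, and O8-C9 rises to a double bond. In the carbon chain that remains, C1-C2 and C3-C6 each rise to a double bond, and C2-C3 drops to a single bond. The product `[CH2:6]=[C:3]([C:2](=[CH2:1])C1CCC1)C(=O)OC` is an open-chain diene with two new methylene ends, C1 on C2 and C6 on C3. Electronic energies in the gas phase, barriers from the reactant at its lowest located minimum; both levels on geometries from B3LYP-D3(BJ)/def2-SVP. This step's barrier reads 39.4 kcal/mol at B3LYP-D3(BJ)/def2-SVP and 36.4 kcal/mol at B3LYP-D3(BJ)/def2-TZVP, a move by -3.0 kcal/mol. For that change the class's median is -2.9 kcal/mol over 476 steps computed alike; eight of ten lie between -3.5 kcal/mol and -2.3 kcal/mol; this step lies inside that span. The barrier at B3LYP-D3(BJ)/def2-SVP with the class's median added came within 0.6 kcal/mol of the barrier at B3LYP-D3(BJ)/def2-TZVP in eight of ten or more of these steps: allow for as much on a next step of the class. This step's own sum, 36.5 kcal/mol, misses its barrier at B3LYP-D3(BJ)/def2-TZVP by 0.1 kcal/mol: within the allowance.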